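`C[C@@H:2]1[CH:7]=[C:8](c2cccc([N+](=O)[O-])c2)[CH2:4][C:9]1=[O:3]`

The bonds to account for are C2-C9 and C4-C9, in the reaction `C[C@@H:2]1[CH:7]=[C:8](c2cccc([N+](=O)[O-])c2)[CH2:4][C:9]1=[O:3]>>C/[CH:2]=[CH:7]\[C:8](c1cccc([N+](=O)[O-])c1)=[CH2:4].[C-:9]#[O+:3]`. The step drawn here, read from left to right, is a cheletropic loss of carbon monoxide from a cyclic ketone to a diene.

On the left stands one molecule, built on a five-membered ring of carbon atoms that runs C9, C2, C7, C8, C4 and back to C9. C9 is the ketone carbon, double-bonded to O3, and its two ring neighbours are C2 and C4. C2 is a stereocentre bearing a methyl group and one hydrogen. C4 is a methylene carbon. C7 bears one hydrogen and is double-bonded to C8, and C8 carries a meta-nitrophenyl group.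

On the right stand two molecules. One is an open-chain diene with the carbons in the row C2, C7, C8, C4: the methyl group is on C2, the meta-nitrophenyl group is on C8, and C4 is a methylene end. The other is carbon monoxide, consisting of C9 and O3, drawn with a triple bond, a formal negative charge on C9 and a formal positive charge on O3.

C2-C9 breaks, and C4-C9 breaks as well. No pair of atoms that is unbonded on the left is bonded on the right. C2-C7 rises to a double bond, and C8-C4 rises to a double bond. C7-C8 drops to a single bond. C9-O3 rises to a triple bond. In the diene, the methyl group and C8 are drawn cis across the double bond at C2, and C2 is no longer a stereocentre.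

Electronic energies in the gas phase are used throughout; each reaction energy is taken between the separate, relaxed molecules of the two sides; only the level of the energy changes: the geometries are those of B3LYP-D3(BJ)/def2-SVP. For this step the calculation gives a reaction energy of 32.0 kcal/mol at B3LYP-D3(BJ)/def2-SVP and of 25.6 kcal/mol at B3LYP-D3(BJ)/def2-TZVP: the reaction energy shifts by -6.4 kcal/mol. In this class, with 454 steps counted, the shift has a median of -6.3 kcal/mol, eight of ten from -6.9 kcal/mol to -5.6 kcal/mol; among those counted, this step lies inside that span. As to a further step of the class, take 6.3 kcal/mol off its reaction energy at B3LYP-D3(BJ)/def2-SVP to estimate the one at B3LYP-D3(BJ)/def2-TZVP, allowing 0.7 kcal/mol, that span's farthest reach from its median; the margin tells how well the one level can stand in for the other in this class, not how accurate either is. This step by the rule: 32.0 kcal/mol less 6.3 kcal/mol comes to 25.7 kcal/mol; at B3LYP-D3(BJ)/def2-TZVP the calculation gives 25.6 kcal/mol; 0.1 kcal/mol apart, inside the margin.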